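`C[C-:9](C)/[NH+:3]=[CH:7]\O.[CH4:1]`

Which of the bonds C9-C1, C7-H1 and C1-H1 are made and which are broken in the step `C[C-:9](C)/[NH+:3]=[CH:7]\O.[CH4:1]>>C[C:9](C)([NH:3][CH2:7]O)[CH3:1]`? In this step a carbon-carbon bond forms, a carbon-hydrogen bond forms, a carbon-hydrogen bond breaks and a carbon-nitrogen double bond becomes a single bond; the steps of its class, steps that start from two molecules, taken from a public data set and computed anew, all share this pattern of bonds between the same elements. The class takes in which changing bonds share an atom and leaves out all else in a structure; in size the members go up to 10 non-hydrogen atoms.

One reactant is methane, whose C1 carries four hydrogens, H1 among them. The other is an open chain with two neighbouring formal charges. C9 carries two methyl groups and the formal negative charge, and a single bond joins it to N3. N3 carries one hydrogen and the formal positive charge, and a double bond joins it to C7. C7 carries one hydrogen and a hydroxyl group.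

The answer to the question reads directly from the two sides of the drawing. Two bonds form, C9-C1 and C7-H1, and C1-H1 breaks. The two atoms of methane that part company end on different atoms of the chain, C1 on C9 and the former H1 on C7, with N3 standing between them. Two molecules give one. In the product, C9 bears three methyl groups and N3, N3 bears one hydrogen and single bonds to C9 and C7, and C7 bears two hydrogens and the hydroxyl group. The product carries no formal charges.

In this class two molecules meet at the saddle point; its barriers here are measured from the separated molecules, at B3LYP-D3(BJ)/def2-SVP, gas phase, on that level's own geometries and harmonic frequencies. At absolute zero the vibrations still hold energy, the zero-point energy; its change up to the saddle point corrects the electronic barrier. -0.2 kcal/mol: that is the correction of this step, whose barrier is 28.8 kcal/mol in electronic energy and 28.6 kcal/mol with zero-point energy. The class is counted over 64 steps: their median correction is -0.9 kcal/mol, and four in five of them fall between -1.6 kcal/mol and -0.2 kcal/mol; the step told here lies at the upper end of that range. An estimate for a further step of the class: its electronic barrier with 0.9 kcal/mol taken off, give or take 0.7 kcal/mol; at least four counted steps in five bear that out. 28.8 kcal/mol less 0.9 kcal/mol leaves 27.9 kcal/mol; computed: 28.6 kcal/mol; the gap, 0.7 kcal/mol, lies inside the margin.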